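How high is the barrier that guards the starting shape of this piperidine ring, and how far above the start does the path end? The drawing sets out the case: `c1c(C(F)(F)F)ccc(C[NH:6][CH:1]2[CH2:7][CH2:5][N:9]([c:8]3[c:4](NS(c4c(C)noc4C)(=O)=O)c(=O)c3=O)[CH2:2][CH2:3]2)c1` Behind energies and geometries stands the neural network potential OrbMol v2. The moving part is the ring C2-C3-C1-C7-C5-N9, closed by the bond from N9 back to C2. C2 and C5 flank N9, while C3 and C7 flank C1, the carbon across the ring from N9. N9 also carries C8, a member of a cyclobutenedione in which C8 and C4 are bonded to each other and the remaining ring carbons each bear a carbonyl oxygen. C4 holds a sulfonamide nitrogen, and the sulfonyl group leads on to a dimethylisoxazole. On C1 sits N6, a secondary amine whose benzyl group ends in a para trifluoromethyl. The motion is a piperidine ring leaving its chair. The drawing leaves the shape open. Which position does N6 take in the starting chair, and must that chair be the ring's lowest? What form closes the path, how much pucker does the saddle point carry, and how far does the bond to C8 tilt there? The chair is the one in which N6 on C1 is axial. A chair with an axial group need not be the lower of the ring's two chairs. A chair lies at the start and a twist-boat at the end. At the saddle point the total pucker of the ring comes to 0.57 Å; it is 0.56 Å in the chair and 0.77 Å in the twist-boat. The potential approximates ωB97M-V with def2-TZVPD. The tilt about C8-N9, counted from flat, measures about 5° at the transition state. Barriers start from the starting form, as gas-phase electronic energy. The path passes over a barrier of 11.4 kcal/mol. The path was traced from a single initial conformer. Counted from the start, the final form is 5.7 kcal/mol higher, which leaves 5.7 kcal/mol for the reverse step. This is the first leg of a ring inversion; the way on to the other chair was not computed.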